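`C/C=[C:4](N)\[C:6]([OH:5])=[CH:7]/N`

C4-C7 to make, C6-C4 to break: `C/C=[C:4](N)\[C:6]([OH:5])=[CH:7]/N>>[H]/[O+:5]=[C-:6]/[CH:7](N)/[C:4](N)=C\C`. This step is classed by the bonds that change in it: a carbon-carbon bond forms, a carbon-carbon bond breaks, a carbon-oxygen single bond becomes a double bond and a carbon-carbon double bond becomes a single bond; the other members are steps that start from one molecule, taken from a public data set and computed anew, that share this pattern. The class takes in which changing bonds share an atom and leaves out all else in a structure; in size the members go up to 10 non-hydrogen atoms.

The reactant is an open chain: a diene with four carbons in its backbone and a methyl group at one end. C4 is an inner carbon of that diene; it carries an amino group and is double-bonded to the carbon bearing the methyl group. Its neighbour C6, the other inner carbon, carries the hydroxyl oxygen O5 and is double-bonded to C7. C7 is the other end of the diene, with one hydrogen and an amino group. C4 starts on C6 and ends on C7: C6-C4 breaks and C4-C7 forms, a shift of C4 across to the neighbouring carbon. At the saddle point C4, C6 and C7 form a ring of three, with O5 outside it. C6-O5 rises to a double bond and C6-C7 drops to a single bond. In the product, C7 is a saturated carbon bearing C4, C6, its amino group and its hydrogen. C6 has just two neighbours, O5 and C7, and a formal negative charge, while O5 has its hydrogen and a formal positive charge.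

Barriers from the minimum at the reactant end of the path, in electronic energy, in the gas phase, on geometries optimised at B3LYP-D3(BJ)/def2-SVP. 67.4 kcal/mol at M06-2X/def2-TZVP, 66.2 kcal/mol at ωB97M-V/def2-TZVP: this step's barrier moves by -1.2 kcal/mol between the two. The class's own record, 73 steps computed alike: a median move of -1.0 kcal/mol, eight of ten from -1.7 kcal/mol to 0.0 kcal/mol: this step lies inside that span. Add the class's median to a barrier at M06-2X/def2-TZVP: in eight of ten or more of these steps the sum lay within 1.0 kcal/mol of the barrier at ωB97M-V/def2-TZVP; on a next step of the class allow for as much. On this step itself the barrier at M06-2X/def2-TZVP lies 1.2 kcal/mol from the one at ωB97M-V/def2-TZVP; the median added brings it to 66.4 kcal/mol, 0.2 kcal/mol away: within the allowance. This step belongs to the 73 steps counted.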